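In the reactant `C/[C:1](N)=[N:5]\[C:6](=O)[NH:8]N`, C1 carries a methyl group and an amino group and is drawn with a double bond to N5. N5 is joined in turn to the carbonyl carbon C6, and C6 bears, besides its oxygen, the nitrogen N8, which holds one hydrogen and a terminal amino group. In the product `C[C@:1](N)([N:5]=[C:6]=O)[NH:8]N`, N8 with its amino group sits on C1, which now has four single bonds, and N5, C6 and the oxygen make up an isocyanate group attached to C1 through N5.

Four changes can be read off the two drawings. N8-C1 forms. N8-C6 breaks. C1-N5 drops to a single bond. C6-N5 rises to a double bond. The hydrazine nitrogen thus moves from the carbonyl carbon to the amidine carbon across N5, and at the saddle point the reacting atoms C1, N5, C6 and N8 form a ring of four atoms.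

How high is the barrier for such a shift, and how does the number respond when the energy is re-evaluated at other levels on the same set of optimised structures? A convention is needed for the energies: the level is B3LYP-D3(BJ)/def2-SVP in the gas phase and the energies are given in electronic energy, unless something else is named; a barrier is counted from the minimum at the reactant end of the path.

For the step as optimised, the calculation gives a barrier of 41.4 kcal/mol in electronic energy above the minimum at the reactant end of the path at B3LYP-D3(BJ)/def2-SVP in the gas phase. The product end of the path is described by a reaction energy of 17.4 kcal/mol in electronic energy between the minima at the two ends of the path at B3LYP-D3(BJ)/def2-SVP in the gas phase.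

The nearest relative by name is the same level with its dispersion term left out, for which the calculation gives a barrier of 42.8 kcal/mol in electronic energy above the minimum at the reactant end of the path at B3LYP/def2-SVP//B3LYP-D3(BJ)/def2-SVP in the gas phase. Stated as the contribution of that term, at B3LYP-D3(BJ)/def2-SVP, in electronic energy, the D3(BJ) dispersion term lowers the barrier, counted from the minimum at the reactant end of the path, by 1.4 kcal/mol. The accompanying value for the overall change is a reaction energy of 18.9 kcal/mol in electronic energy between the minima at the two ends of the path at B3LYP/def2-SVP//B3LYP-D3(BJ)/def2-SVP in the gas phase.

Next come the two single-point levels with the other basis set. The calculation yields a barrier of 40.7 kcal/mol in electronic energy above the minimum at the reactant end of the path at M06-2X/def2-TZVP//B3LYP-D3(BJ)/def2-SVP in the gas phase, and a reaction energy of 14.5 kcal/mol in electronic energy between the minima at the two ends of the path at M06-2X/def2-TZVP//B3LYP-D3(BJ)/def2-SVP in the gas phase. As for the shift, set against B3LYP-D3(BJ)/def2-SVP, M06-2X/def2-TZVP//B3LYP-D3(BJ)/def2-SVP moves the barrier, counted from the minimum at the reactant end of the path, by 0.7 kcal/mol, which counts as about the same, both in electronic energy in the gas phase.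

The remaining level returns a barrier of 38.8 kcal/mol in electronic energy above the minimum at the reactant end of the path at ωB97M-V/def2-TZVP//B3LYP-D3(BJ)/def2-SVP in the gas phase, with a reaction energy of 14.7 kcal/mol in electronic energy between the minima at the two ends of the path at ωB97M-V/def2-TZVP//B3LYP-D3(BJ)/def2-SVP in the gas phase. For this one saddle point, set against B3LYP-D3(BJ)/def2-SVP, ωB97M-V/def2-TZVP//B3LYP-D3(BJ)/def2-SVP lowers the barrier, counted from the minimum at the reactant end of the path, by 2.6 kcal/mol, both in electronic energy in the gas phase.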